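`C[C:4]#[CH:5].COC(=O)c1ccc([S:9][OH:6])cc1`

C5-H6 and C4-S9 have to be made, and O6-H6 has to be broken, in the reaction `C[C:4]#[CH:5].COC(=O)c1ccc([S:9][OH:6])cc1>>COC(=O)c1ccc([S@@:9]([C:4](C)=[CH2:5])=[O:6])cc1`. As drawn, from left to right, this step is a syn addition of a sulfenic acid to an alkyne over five centres, giving the vinyl sulfoxide.

On the left stand two molecules. One is propyne, a three-carbon alkyne: C5 is its terminal carbon and bears one hydrogen, C4 is its internal alkyne carbon and bears the methyl group, and C5-C4 is drawn as a triple bond. The other is a benzene ring with two groups para to each other, a methyl ester and a sulfur atom, S9. This sulfur holds O6 by a single bond, and O6 holds H6.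

On the right stands one molecule, made up of all the atoms of the two. The new bond C4-S9 joins the internal alkyne carbon to sulfur. H6 passes from O6 to C5, where it forms a new bond, and O6-H6 is lost. S9 now has three partners: the ring carbon, C4 and O6. Its bond to oxygen is drawn double, O6 bears no hydrogen, and the product is drawn with a defined configuration at S9. C5-C4 is drawn as a double bond. C4 bears the methyl group and S9, and C5 is a methylene end, holding the former H6 beside the hydrogen it had in the alkyne.

A reaction energy is the difference between the separate, relaxed molecules of the two sides; one set of geometries, optimised at B3LYP-D3(BJ)/def2-SVP, serves both levels; the comparison is of electronic energies in the gas phase. This step's reaction energy is -24.9 kcal/mol at M06-2X/def2-TZVP and -28.5 kcal/mol at ωB97M-V/def2-TZVP, a shift of -3.6 kcal/mol. In this class, with 289 steps counted, the median shift is -2.9 kcal/mol, with eight of ten between -3.4 kcal/mol and -2.6 kcal/mol; this step is among those counted and lies under that span. On a further step of the class, the class's rule gives its reaction energy at ωB97M-V/def2-TZVP as the one at M06-2X/def2-TZVP less 2.9 kcal/mol, with a margin of 0.5 kcal/mol, that span's farthest reach from its median; it is the shift's spread that the margin measures: how near either level comes to the true value is another matter. This step by the rule: -24.9 kcal/mol less 2.9 kcal/mol comes to -27.8 kcal/mol; at ωB97M-V/def2-TZVP the calculation gives -28.5 kcal/mol, a gap of 0.7 kcal/mol, outside the margin.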